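The groups on and next to the reacting atoms can be read straight off the drawing: `[CH:8]#[N+:5][CH2-:7].CO/[CH:3]=[CH:6]/C=O>>CO[C@H:3]1[CH:8]=[N:5][CH2:7][C@@H:6]1C=O`. As drawn, from left to right, this step is a 1,3-dipolar cycloaddition of a nitrile ylide to an alkene. In the alkene, C3 carries a methoxy group and one hydrogen, and C6 carries an aldehyde group and one hydrogen. The ylide is a chain of three atoms: C8 bears one hydrogen and is triply bonded to N5, which has the formal plus charge, and C7 is a methylene end with the formal minus charge. Two bonds form, C8-C3 and C7-C6, and C3-C6 drops to a single bond. New in the product is a five-membered ring holding one nitrogen. That ring has a carbon-nitrogen double bond between C8 and N5 and carries no formal charges, and C3 and C6 are now stereocentres. Counted from the separated molecules: electronic energies, gas phase, geometries from B3LYP-D3(BJ)/def2-SVP throughout. The barrier of this step: 12.0 kcal/mol at B3LYP/def2-SVP; 5.3 kcal/mol at B3LYP-D3(BJ)/def2-SVP; the move, -6.7 kcal/mol. Its class, 105 steps computed alike, has a median of -7.1 kcal/mol for that change, with eight of ten from -8.1 kcal/mol to -6.3 kcal/mol: this step lies inside that span. What carries over to a next step computed alike is the barrier at B3LYP/def2-SVP plus the class's median, with an allowance of 1.0 kcal/mol, as an estimate of the barrier at B3LYP-D3(BJ)/def2-SVP: eight of ten or more of the counted steps lay inside. Taken as it is, this step's barrier at B3LYP/def2-SVP misses the one at B3LYP-D3(BJ)/def2-SVP by 6.7 kcal/mol; once the median is added the distance is 0.4 kcal/mol (the sum: 4.9 kcal/mol): within the allowance. The 105 steps counted include this step.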